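`C[C:5]#[C:7]C.C[Si](C)(C)C[S:9][OH:4]>>C[Si](C)(C)C[S@:9](/[C:7](C)=[CH:5]/C)=[O:4]`

`C[C:5]#[C:7]C.Fc1c(F)c(F)c([S:9][OH:4])c(F)c1F>>C/[CH:5]=[C:7](\C)[S@:9](c1c(F)c(F)c(F)c(F)c1F)=[O:4]`

Read from left to right, both reactions drawn here are of one class: each is a syn addition of a sulfenic acid to an alkyne over five centres, giving the vinyl sulfoxide.

Both reactions share the alkyne, whose triple bond joins C5 and C7, each of these carbons bearing one methyl group. Both also share the reacting core of the second partner, a sulfenic acid: S9 carries the hydroxyl oxygen O4, and O4 carries H4. The bond changes as drawn are the same in the two reactions: C5-H4 forms, C7-S9 forms and O4-H4 breaks. The five centres are C5, C7, S9, O4 and H4. The triple bond between C5 and C7 is drawn double in each product, and the bond between S9 and O4, single in the acid, is drawn double there as well.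

The two reactions differ in one group, the substituent on S9. In the (trimethylsilyl)methyl member that group is a methylene carbon bonded to S9 and to a silicon atom with three methyl groups. In the pentafluorophenyl member it is a benzene ring attached to S9 through one carbon, with fluorine on every remaining ring carbon. The group therefore sits directly on a reacting atom, and none of its own bonds changes as drawn. Each product is a vinyl sulfoxide: S9 holds O4, the unchanged group and C7, and C7 is double-bonded to C5, which bears the former H4 and its methyl group.

At 1.0 kcal/mol or less a gap counts as too close to call; no structure is optimised anew in the solvent model: the geometries are the gas-phase ones; the kind of energy and the level stay the same throughout: electronic energy, at B3LYP-D3(BJ)/def2-SVP; the zero of both barriers is the separated molecules.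

For the (trimethylsilyl)methyl member the barrier in the gas phase is 9.3 kcal/mol, for the pentafluorophenyl member it is 12.9 kcal/mol: the (trimethylsilyl)methyl member has the lower one, by 3.6 kcal/mol.

In a conductor-like polarizable continuum model of acetonitrile, the (trimethylsilyl)methyl member has a barrier of 12.3 kcal/mol and the pentafluorophenyl member one of 14.9 kcal/mol, a gap of 2.6 kcal/mol with the (trimethylsilyl)methyl member as the lower.

With the change of medium the (trimethylsilyl)methyl member's barrier moves by +3.0 kcal/mol and the pentafluorophenyl member's by +2.0 kcal/mol: the gap (the pentafluorophenyl member's barrier less the (trimethylsilyl)methyl member's) goes from +3.6 kcal/mol to +2.6 kcal/mol and so moves by 1.0 kcal/mol.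

Taking the counted pairs of the class together, 212 pairs of 169 reactions, barriers move by 2.8 kcal/mol in the median, gaps by 0.3 kcal/mol, each taken without its sign; in eight of ten pairs the gap moves by 0.8 kcal/mol at most; of the 99 pairs whose gap is called in the gas phase, the order is kept in the conductor-like model of acetonitrile by 84, turned round by none and too close to call for 15; this pair is one of those counted.

When a further pair of the class is taken up, what the gap is in the gas phase serves as the estimate in the conductor-like model of acetonitrile, and 0.8 kcal/mol is what eight of ten keep within; a barrier by itself moves by 2.8 kcal/mol in the median, at least twice as far as a gap (0.3 kcal/mol); these numbers leave aside how near the continuum model comes to the truth.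

For this pair the gap's move is 1.0 kcal/mol: beyond the 0.8 kcal/mol of eight in ten; the order of the two holds, with the (trimethylsilyl)methyl member the lower in the gas phase as in the conductor-like model of acetonitrile.

How often such an estimate holds was counted on some computed cases of the class; for further cases it may hold less often.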